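The forecaster's first thought was that this would be a fragmentation through a tight ring of four atoms. The starting material is `CC(C)C(O)C(N)=O`, drawn with labels as `C[CH:9](C)[CH:7](O)[C:8](N)=O`. C9 is the carbon that bears two methyl groups and the hydrogen H9. Its neighbour C7 carries the hydroxyl group, and C7 in turn is joined to the amide carbon C8. The products are `C[C:9](C)=[CH:7]O` and `N[CH:8]=O`. To get there, C9-H9 breaks, C8-H9 forms, C7-C8 breaks, and C7-C9 rises to a double bond. H9, C9, C7 and C8 are the four atoms that have to work on each other in the same step.

The forecaster reasoned that a ring of this size would be a poor arrangement for passing a hydrogen across while a carbon-carbon bond gives way. It expected none of the relief that a roomier cyclic arrangement would offer, so the barrier should stand above those of ordinary hydrogen-transfer fragmentations. The forecaster thought that the substituents would help only to a limited degree. The two methyl groups on C9 were expected to support the developing double bond and to make the tertiary hydrogen easier to give up. The hydroxyl group on C7 was expected to ease the cleavage next to it by stabilising the emerging enol. The forecaster argued that the amino group on C8 would make that carbon a poorer acceptor for the hydrogen and would work against the step.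

On geometry, the forecaster pictured the bond from C7 to C8 as stretched substantially but not ruptured, since it thought that the hydrogen would have to bridge two carbons that stay reasonably close. The bond from C9 to H9 should be elongated, with the hydrogen expected roughly midway between the carbon it leaves and the carbon it joins. The forecaster judged that both bond changes would be partly made at the top of the path, so the transition state should sit in the middle of the path.

Now to the optimised structures, beginning with the hydrogen. The starting molecule has a C9-H9 distance of 1.11 Å at the reactant end of the path. At the saddle point the reacting atoms form a ring of four atoms, and the calculation finds a C9-H9 distance of 1.69 Å at the transition state. The forecast of 1.40 Å for C9-H9 came out 0.29 Å too short. On the receiving side the hydrogen shows a C8-H9 distance of 1.25 Å, to be set against a C8-H9 distance of 1.11 Å at the product end of the path.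

The carbon-carbon bond that has to go comes next. It starts from a C7-C8 distance of 1.53 Å at the reactant end of the path, and the saddle point has a C7-C8 distance of 1.71 Å at the transition state. For this bond, the forecast of 2.15 Å for C7-C8 came out 0.44 Å too long.

Lengths are one way to see how far the bonds have come; bond orders are another, and here charges are IAO charges and bond orders are Wiberg bond orders in the IAO basis, at B3LYP-D3(BJ)/def2-SVP. By that count, C9-H9 has covered 77% of the way to its product bond order at the transition state, and C8-H9 has covered 68% of the way to its product bond order. For the carbon skeleton, C7-C8 has covered 27% of the way to its product bond order. The bond between C7 and C9 shows a C7-C9 bond order of 1.10. As to the sequence, along the path C7-C8 lags behind C9-H9, and along the path the bonds change in one stage. Over the whole set, the three forming and breaking bonds have made 57% of their change in bond order on average at the transition state. Regarding where the saddle point lies on the path, the blind forecast that the transition state would be central holds: the transition state is central.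

What remains is the cost of the step. For the energies, what follows is electronic energy at ωB97M-V/def2-TZVP on geometries from B3LYP-D3(BJ)/def2-SVP in the gas phase wherever nothing else is named, with each barrier counted from the minimum at the reactant end of the path. The two fragments come out with a 15.6 kcal/mol reaction energy in electronic energy between the minima at the two ends of the path at ωB97M-V/def2-TZVP//B3LYP-D3(BJ)/def2-SVP in the gas phase. The climb to the four-atom ring is a barrier of 98.9 kcal/mol in electronic energy above the minimum at the reactant end of the path at ωB97M-V/def2-TZVP//B3LYP-D3(BJ)/def2-SVP in the gas phase. Against that number, the blind forecast of 75.0 kcal/mol for the barrier in electronic energy above the minimum at the reactant end of the path at ωB97M-V/def2-TZVP//B3LYP-D3(BJ)/def2-SVP in the gas phase came out 23.9 kcal/mol too low.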